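The bonds to be made and broken in this step go by the atom labels of `C[N-:7][N+:5]#[C:9]C(F)(F)F.COC[C:1]#[CH:8]>>COC[c:1]1[c:9](C(F)(F)F)[n:5][n:7](C)[cH:8]1`. The step drawn here, read from left to right, is a 1,3-dipolar cycloaddition of a nitrile imine to an alkyne. On the left stand two molecules. The nitrile imine is a chain of C9, N5 and N7: C9 carries a trifluoromethyl group and is triple-bonded to N5, which has a formal positive charge, while N7, single-bonded to N5, has a formal negative charge and carries a methyl group. The alkyne is a terminal one: C8 carries a hydrogen, and C1, joined to C8 by the triple bond, carries a methoxymethyl group, a methylene linked through oxygen to a methyl. On the right stands one neutral molecule, a pyrazole. Two bonds are new there: C9-C1 joins the carbon of the nitrile imine to the alkyne carbon with the methoxymethyl group, and N7-C8 joins the methylated nitrogen to the alkyne carbon with the hydrogen. These two bonds close a ring of five atoms. No bond is gone altogether. C9-N5 and C1-C8, each triple on the left, are double in a drawing of the ring with localised bonds. Electronic energies in the gas phase are used throughout; by reaction energy is meant the difference between the separate, relaxed molecules of the two sides; the geometries come from B3LYP-D3(BJ)/def2-SVP and stay the same at both levels. From B3LYP-D3(BJ)/def2-SVP to B3LYP-D3(BJ)/def2-TZVP this step's reaction energy goes from -118.2 kcal/mol to -108.1 kcal/mol: the reaction energy shifts by +10.1 kcal/mol. Among the 384 steps counted for this class, shifts run from +7.9 kcal/mol to +10.2 kcal/mol in eight cases of ten, with a median of +8.7 kcal/mol; among those counted, this step lies inside that span. For a further step in this class, its reaction energy at B3LYP-D3(BJ)/def2-SVP plus 8.7 kcal/mol stands for the one at B3LYP-D3(BJ)/def2-TZVP, give or take 1.5 kcal/mol (how far that span reaches from its median); the margin tells how well the one level can stand in for the other in this class, not how accurate either is. This step by the rule: -118.2 kcal/mol plus 8.7 kcal/mol comes to -109.5 kcal/mol; the value computed at B3LYP-D3(BJ)/def2-TZVP is -108.1 kcal/mol, 1.4 kcal/mol away, inside the margin.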